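Which bonds have to break and which have to be made in the step `CC(C)(C)[C@@H:4]1[CH2:1][C@H:9]2[CH:8]=[CH:7][C@@H:6]1[CH:5]=[CH:10]2>>CC(C)(C)[CH:4]=[CH2:1].[cH:9]1[cH:8][cH:7][cH:6][cH:5][cH:10]1`?

As drawn, from left to right, this step is a retro-Diels-Alder loss of an alkene from a bicyclooctadiene to an arene.

Two bonds have to break, C9-C1 and C6-C4, and no bond has to be made between atoms that are apart in the reactant. C9 and C6 are the two bridgehead carbons of the reactant, each bearing one hydrogen. Three links join them: the saturated pair C1 and C4, the alkene pair C8 and C7, and the alkene pair C10 and C5. C1 is a methylene carbon bonded to C9. C4 is bonded to C6, carries one hydrogen and holds the tert-butyl group, the one substituent on the bicycle. As C9-C1 and C6-C4 break, C4-C1 rises to a double bond, and the alkene has the tert-butyl group on C4 and two hydrogens on C1. The other six carbons make up the benzene ring, each with one hydrogen. C9-C8, C9-C10, C7-C6 and C6-C5 are drawn single in the reactant and gain double-bond character; C8-C7 and C5-C10 are drawn double in the reactant and aromatic in the product.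

No structure was relaxed in a solvent model: each such model acts on the gas-phase geometries as they are; every barrier here is an electronic energy at B3LYP-D3(BJ)/def2-SVP; the zero of every barrier is the reactant at its lowest located minimum. For this step the calculation gives a barrier of 29.0 kcal/mol in the gas phase and of 28.8 kcal/mol in a conductor-like polarizable continuum model of toluene, and the shift is -0.2 kcal/mol. Looking at all 158 counted steps of this class, the shift of the barrier has -0.4 kcal/mol as its median and -0.6 kcal/mol to -0.1 kcal/mol as the span of eight in ten; this step, itself counted, lies within that span. For a further step that belongs to this class, the barrier in the gas phase less 0.4 kcal/mol serves as the estimate of the one in the conductor-like model of toluene, the margin being 0.3 kcal/mol, the span's greatest distance from the median; the margin is as wide as the shift scatters in the class and says nothing of a model's accuracy; with 0.3 kcal/mol of margin on 0.4 kcal/mol, eight cases of ten share the sign of the shift, while its size runs from -0.6 kcal/mol to -0.1 kcal/mol. For the step at hand, 29.0 kcal/mol less 0.4 kcal/mol gives 28.6 kcal/mol; in the conductor-like model of toluene the calculation finds 28.8 kcal/mol, a distance of 0.2 kcal/mol, inside the margin; the barrier in the gas phase, left as it is, lies just as far from the value computed in the conductor-like model of toluene, 0.2 kcal/mol. This step's gas-phase barrier is better taken from ωB97M-V/def2-TZVP, which on the same geometries gives 36.2 kcal/mol.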